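`CC(C)/[CH:1]=[S+:8]/[O-:3].C/[CH:4]=[CH:2]/C`

Notes on this one, starting from the drawing. In the first partner, C1 carries an isopropyl group and one hydrogen and is double-bonded to S8, a formally positive sulfur; S8 in turn carries O3, a formally negative oxygen. In the second partner, C4 and C2 are the two alkene carbons, and each carries one methyl group and one hydrogen. The reaction as drawn is `CC(C)/[CH:1]=[S+:8]/[O-:3].C/[CH:4]=[CH:2]/C>>CC(C)[C@@H:1]1[S:8][O:3][C@H:2](C)[C@H:4]1C`.

As drawn, from left to right, this step is a 1,3-dipolar cycloaddition of a sulfine (a thiocarbonyl oxide) to an alkene.

C1-C4 and O3-C2 are the two new bonds, and they close a five-membered ring of C1, S8, O3, C2 and C4. C1-S8 drops to a single bond, and C4-C2 drops to a single bond.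

What should the structures alone lead one to think? From the structures one would expect a stabilised dipole, since the heavy sulfur should carry the positive charge well. The forecaster judged the reactivity of this dipole moderate. The forecaster assumed that the alkene would offer no strong bias to lower the gap. For the energy of the step, the forecaster reasoned that pi bonds would be traded for new single bonds. It expected the charge separation of the dipole to be quenched. The forecaster expected a weak sulfur-oxygen bond in the ring to temper the energy released.

Now the height of the climb. Barriers are counted from the separated molecules; unless something else is named they are given in electronic energy, in the gas phase, at ωB97M-V/def2-TZVP//B3LYP-D3(BJ)/def2-SVP. The calculation puts the saddle point at a barrier in electronic energy above the separated molecules at ωB97M-V/def2-TZVP//B3LYP-D3(BJ)/def2-SVP in the gas phase that comes to 19.2 kcal/mol. On the barrier, the blind forecast of 17.0 kcal/mol for the barrier in electronic energy above the separated molecules at ωB97M-V/def2-TZVP//B3LYP-D3(BJ)/def2-SVP in the gas phase came out 2.2 kcal/mol too low.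

Next comes the level of theory: keeping the structures of the saddle point and of the minima on both sides as B3LYP-D3(BJ)/def2-SVP gave them, the barrier in electronic energy above the separated molecules in the gas phase is 8.7 kcal/mol at B3LYP-D3(BJ)/def2-SVP, 19.9 kcal/mol at B3LYP/6-31G(d), 8.5 kcal/mol at PBE0-D3(BJ)/def2-SVP and 19.2 kcal/mol at ωB97M-V/def2-TZVP. Taking the levels one at a time, set against B3LYP-D3(BJ)/def2-SVP, B3LYP/6-31G(d)//B3LYP-D3(BJ)/def2-SVP raises the barrier, counted from the separated molecules, by 11.2 kcal/mol, both in electronic energy in the gas phase. Then, set against B3LYP-D3(BJ)/def2-SVP, PBE0-D3(BJ)/def2-SVP//B3LYP-D3(BJ)/def2-SVP moves the barrier, counted from the separated molecules, by 0.2 kcal/mol, which counts as about the same, both in electronic energy in the gas phase.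

Solvent comes last, with four continuum settings to go through. Take the first pair: going from the gas phase to a conductor-like polarizable continuum model of acetonitrile at B3LYP-D3(BJ)/def2-SVP, in electronic energy, raises the barrier, counted from the separated molecules, by 1.4 kcal/mol, and going from the gas phase to the SMD (solvation model based on density) continuum model of acetonitrile at B3LYP-D3(BJ)/def2-SVP, in electronic energy, raises the barrier, counted from the separated molecules, by 1.7 kcal/mol. In the second pair, going from the gas phase to a conductor-like polarizable continuum model of toluene at B3LYP-D3(BJ)/def2-SVP, in electronic energy, moves the barrier, counted from the separated molecules, by 0.8 kcal/mol, which counts as about the same, and going from the gas phase to the SMD (solvation model based on density) continuum model of toluene at B3LYP-D3(BJ)/def2-SVP, in electronic energy, raises the barrier, counted from the separated molecules, by 1.7 kcal/mol.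

That leaves where the step leads, the closed ring. The calculation finds a reaction energy of -31.6 kcal/mol in electronic energy between the minima at the two ends of the path at ωB97M-V/def2-TZVP//B3LYP-D3(BJ)/def2-SVP in the gas phase. It also finds a reaction energy of -37.2 kcal/mol in electronic energy between the minima at the two ends of the path at B3LYP-D3(BJ)/def2-SVP in the gas phase. The step has a reaction energy of -37.9 kcal/mol in electronic energy between the separate, relaxed molecules of the two sides at ωB97M-V/def2-TZVP//B3LYP-D3(BJ)/def2-SVP in the gas phase. The blind forecast of -36.0 kcal/mol for the reaction energy in electronic energy between the separate, relaxed molecules of the two sides at ωB97M-V/def2-TZVP//B3LYP-D3(BJ)/def2-SVP in the gas phase came out 1.9 kcal/mol too high, which counts as a hit.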